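The bonds come first, and the step to read them from is this: `[Pd+:1]<-1([c:4]2cn3c(c(nc3cc2)-c2ncccc2)N)(<-[CH2:2]=[CH:6]1C#N)(<-[P:3](C)(C)C)<-[P:5](C)(C)C>>[Pd+:1]<-1(<-[P:5](C)(C)C)([C@H:6](C#N)[CH2:2][c:4]12cn1c(nc(-c3ccccn3)c1N)cc2)<-[P:3](C)(C)C`. In the drawing C4-C2 forms while Pd1-C2 breaks, Pd1-C4 loosens, Pd1-C6 becomes a sigma bond and C6-C2 drops from double to single. The drawing shows an insertion of an alkene into a bond between cationic palladium and an aryl carbon. Pd1 carries the fused ring system through C4; that system is a five-membered ring joined to a six-membered ring through a bridgehead nitrogen, with a pyridyl group and an amino group on the five-membered ring. The alkene sits on the metal through C2 and C6, and C6 bears the nitrile group. The energies and geometries are those of the neural network potential OrbMol v2. At the start Pd1 bears two trimethylphosphine ligands. At the start C4 stands across Pd1 from P3, at the end C6 from P5; forms with the ligands rearranged were not examined. At the start the alkene already lies in the plane of the other ligands, and the cost of turning it from an upright form is not counted. C4 stays on Pd1 at the end in a looser hold, drawn as an arrow.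

The forecaster was given the structures, the type of step, the method and a remark on the start, and no number. The forecaster took the alkene to be already placed beside the aryl, ready for migration with no rearrangement of the ligands, and sent the aryl to the unsubstituted end, C2, leaving the metal on the nitrile-bearing C6, where the carbon is stabilised; the forecaster mistakenly thought that this keeps the phosphines clear of the substituted end, which in fact lies beside P3. The electron-rich heteroaryl, helped by its amino group and bridgehead nitrogen, was judged a ready nucleophilic partner for an electron-poor alkene further activated by the positive charge. Against that stood the firm hold of the metal on the nitrile alkene, a good acceptor of electrons from the metal, which the donor across from the alkene weakened only moderately, and the forecaster settled on a moderate barrier. The saddle point was pictured as a four-centred arrangement with Pd1-C4 barely stretched, the aryl keeping contact through its ring electrons as it moved. For the product, the forecaster weighed a new carbon-carbon sigma bond against a metal left formally three-coordinate, which won back part of its coordination through contact with the ipso carbon C4. The stabilised alkyl at C6 was thought to bond the metal less strongly, and the whole step was put down as moderately exothermic.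

The calculation follows each bond through the saddle point. C4-C2 is 2.60 Å at the outset, 2.08 Å at the top and 1.52 Å at the finish. Pd1-C4 goes from 2.06 Å at the outset to 2.14 Å at the top. At the top Pd1-C2 stands at 2.37 Å; it is 2.40 Å at the outset and 2.77 Å at the finish. At the top C6-C2 measures 1.42 Å; it is 1.36 Å at the outset and 1.52 Å at the finish. At the top Pd1-C6 is 2.16 Å, at the finish 2.09 Å. Pd1-P3 is 2.42 Å at the outset, 2.34 Å at the top and 2.27 Å at the finish. At the top Pd1-P5 measures 2.33 Å; it is 2.30 Å at the outset and 2.40 Å at the finish. OrbMol v2 aims to copy ωB97M-V/def2-TZVPD; a small network trained at that level on similar steps corrected its electronic energies. The system is a cation with one charge, treated without a counterion. Counting starts at the starting form, in gas-phase electronic energy. The path begins with a climb of 4.8 kcal/mol to the saddle point. A single starting conformer stands behind the barrier. The second minimum sits 30.3 kcal/mol below the first, leaving a return barrier of 35.1 kcal/mol.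

Now the marks for the forecast. The guess of 16.0 kcal/mol for the barrier ended up 11.2 kcal/mol too high. The guess of -14.0 kcal/mol for end minus start came out 16.3 kcal/mol too high. On C4-C2 at the saddle the forecaster offered 2.02 Å, which is 0.06 Å too short. For Pd1-C4 at the transition state the guess, 2.14 Å, equals what was computed.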